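Look at the two reactants as drawn before you think about any energy. The hydroxy member is `C[C@@H:2]([OH:5])[C@@H:6](O)[C:1](=O)O`, and the methyl member is `C[C@@H:2]([OH:5])[C@@H:6](C)[C:1](=O)O`. In both, C6 is bonded to the carboxyl carbon C1 and to C2, and C2 bears the hydroxyl oxygen O5 and a methyl group. Where does the one change sit? On C6 itself, an atom of the reacting ring: a hydroxy group in one member, a methyl group in the other.

Which bonds must change? Set reactant and products side by side, as in `C[C@@H:2]([OH:5])[C@@H:6](O)[C:1](=O)O>>C/[CH:2]=[CH:6]/O.O=[C:1](O)[OH:5]`. C1-O5 forms, C6-C1 breaks, C2-O5 breaks, and the bond between C2 and C6 rises to a double bond. The four reacting atoms make a ring of four at the saddle point, and the products are an alkene and `O=C(O)O`.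

What would you expect from the structures alone? The forecaster reasoned that C6 would be left with uneven electron density as its partner C1 is drawn toward O5. It argued that the lone pairs of a hydroxy group on that carbon could help there, and that a methyl group would offer only weak help. The forecaster thought that the developing double bond would gain conjugation with the oxygen lone pair in the hydroxy member. It expected any stabilisation of the reactant by the same hydroxyl to weigh little against this.

Now you need energies, and a convention for them: unless something else is named, an energy here is an electronic energy at B3LYP-D3/TZVP in the gas phase, and a barrier is counted from the reactant as the data set optimised it on its own. The energies are the RGD1 data set's own, at B3LYP-D3/TZVP; the set assigned each saddle point to its reaction with a trained classifier and reports no path followed from any of them at a DFT level; bond orders and charges are ours, at B3LYP-D3(BJ)/def2-SVP on the data set's geometries. On which member has which barrier: the blind forecast that the hydroxy member would have the lower barrier holds: the barrier in electronic energy at B3LYP-D3/TZVP in the gas phase (above the reactant as the data set optimised it on its own) for the methyl member, 68.2 kcal/mol, is higher than that for the hydroxy member, 66.0 kcal/mol. From one member to the other, the barrier in electronic energy at B3LYP-D3/TZVP in the gas phase (above the reactant as the data set optimised it on its own) of the hydroxy member lies 2.2 kcal/mol below that of the methyl member. On the size of that gap: the blind forecast of 3.0 kcal/mol for the gap by which the hydroxy member would lie below the other, both barriers taken in electronic energy at B3LYP-D3/TZVP in the gas phase (above the reactant as the data set optimised it on its own), came out 0.8 kcal/mol too large, which counts as a hit.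

Next, the saddle points themselves. A word on the quantities: the charges are IAO charges and the bond orders are of Wiberg's kind, in the IAO basis, at B3LYP-D3(BJ)/def2-SVP on the data set's geometries. The group that varies stands on C6. The bond to ask about is C6-C1. For the hydroxy member the calculation gives that at the transition state of the hydroxy member, C6-C1 is less advanced than C1-O5, and C2-O5 is further along than C6-C1 at the transition state of the hydroxy member. For the methyl member, at the transition state of the methyl member, C6-C1 is less advanced than C1-O5, and at the transition state of the methyl member, C6-C1 is less advanced than C2-O5. In position, the transition state is central in both members.

What sits on C6 in the way of charge? The calculation gives that the charge on C6 at the transition state of the methyl member, -0.21 e, is more negative than that at the transition state of the hydroxy member, -0.01 e. For the rest of the ring, the two members are about the same in the mean share of their change in bond order that the three forming and breaking bonds have made, the charge on C1, the charge on C2, the charge on O5 and the synchronicity, all at the transition state.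

And the product side? There the calculation gives that the reaction energy in electronic energy at B3LYP-D3/TZVP in the gas phase (between the molecules of the two sides, each as the data set optimised it on its own) for the hydroxy member, 23.2 kcal/mol, is lower than that for the methyl member, 24.3 kcal/mol.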